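Which bonds have to be made and broken in `C/[N+:4]([CH2-:6])=[CH:3]/C#N.CO[C:2](C)=[CH2:5]>>CO[C@@:2]1(C)[CH2:6][N:4](C)[C@@H:3](C#N)[CH2:5]1`, and what sits at the atoms that carry them?

The step drawn here, read from left to right, is a 1,3-dipolar cycloaddition of an azomethine ylide to an alkene.

Two bonds form, C3-C5 and C6-C2, and none breaks; C5-C2 drops to a single bond. Take the ylide on the left. Its nitrogen, N4, bears a methyl group and the formal positive charge, with a double bond to C3 and a single bond to C6. C3 carries one hydrogen and a cyano group. C6 is a methylene end and bears the formal negative charge. Now the alkene on the right. C5 is its methylene end, with two hydrogens. C2 carries a methoxy group and a methyl group. The product is a neutral molecule with a five-membered ring of four carbons and one nitrogen, in the sequence C2, C6, N4, C3, C5. N4 there has three single bonds and no formal charge. C2 and C3 are stereocentres in the product, each drawn with a defined configuration.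

The structures are the gas-phase ones throughout, and a solvent model is laid on them in single-point calculations; every barrier is taken from the separated molecules; all barriers rest on electronic energies from B3LYP-D3(BJ)/def2-SVP. This step's barrier stands at 5.8 kcal/mol in the gas phase and at 9.4 kcal/mol in a conductor-like polarizable continuum model of acetonitrile, a shift of +3.6 kcal/mol with the change of medium. Looking at all 112 counted steps of this class, the barrier shifts by a median of +2.4 kcal/mol, in eight of ten steps by +1.7 kcal/mol to +3.5 kcal/mol; this step belongs to those counted and lies above that span. Should a further step of the class come up, add 2.4 kcal/mol to its barrier in the gas phase to estimate the one in the conductor-like model of acetonitrile, plus or minus 1.1 kcal/mol (so far does the span reach from its median); the margin tells how well the one medium's barrier can stand in for the other's, nothing on the continuum model's accuracy. For the step at hand, 5.8 kcal/mol plus 2.4 kcal/mol gives 8.2 kcal/mol, while the conductor-like model of acetonitrile gives 9.4 kcal/mol; the gap, 1.2 kcal/mol, lies outside the margin; the barrier in the gas phase, left as it is, lies 3.6 kcal/mol from the value computed in the conductor-like model of acetonitrile.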